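`O=[c:8]1[o:5][n:9][c:4](-[c:6]2ccc(-c3cccc(Cl)c3)s2)[o:3]1`

A: Start with the drawing. C4 carries a thienyl group through C6, the ring carbon next to sulfur, and the thiophene ring bears a chlorophenyl group at its other carbon next to sulfur. C4 also sits in a five-membered ring, between O3 and N9. N9 is joined to O5, and O5 and O3 both sit on the carbonyl carbon C8.

B: And the step as drawn?

A: Written out, it is `O=[c:8]1[o:5][n:9][c:4](-[c:6]2ccc(-c3cccc(Cl)c3)s2)[o:3]1>>O=[C:8]=[O:5].Clc1cccc(-c2cc[c:6]([N:9]=[C:4]=[O:3])s2)c1`. Reading across, C6-N9 forms, while C6-C4, N9-O5 and C8-O3 break. C8 leaves with O5 and its carbonyl oxygen as carbon dioxide; C4 keeps O3 and N9.

A: The step drawn here, read from left to right, is a loss of carbon dioxide from a dioxazolone to an isocyanate (the Lossen type).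

B: What would one expect from the structures alone?

A: The forecaster reasoned that N9-O5 was the weakest bond and that its cleavage would drive the process. It expected the path to begin with stretching of N9-O5, with the slide of the thienyl group from C4 to N9 lagging behind.

B: How many stages did that suggest?

A: The forecaster pictured two stages passing through one saddle.

B: And the position of that saddle?

A: The forecaster argued that the strongly exothermic release of carbon dioxide would put the saddle early.

B: Its height?

A: The forecaster assumed a need for sustained heating with no catalyst, and it reasoned that the ring opening alone should set the barrier.

B: What does the calculation work with?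

A: Here the level is B3LYP-D3(BJ)/def2-SVP in the gas phase, energies are told in electronic energy and a barrier is measured from the minimum at the reactant end of the path, save where something else is named. The bond orders are of Wiberg's kind, in the IAO basis.

B: Where does the transition state lie?

A: 32% of the stretch of the path in which the bonds change lies before the transition state.

B: What do C6-N9, N9-O5 and C8-O3 look like at that point?

A: 32% into the stretch of the path in which the bonds change, the electronic energy at B3LYP-D3(BJ)/def2-SVP in the gas phase stands at 39.8 kcal/mol above the minimum at the reactant end of the path; C6-N9 is 2.11 Å long (bond order 0.20), C6-C4 is 1.50 Å long (0.91), N9-O5 is 1.94 Å long (0.35), C8-O3 is 2.04 Å long (0.24).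

B: Where does that put the saddle by bond order?

A: The blind forecast that the transition state would be early does not hold: the four forming and breaking bonds have made 44% of their change in bond order at the transition state, on average: by that measure (under 40% early, over 60% late) it is central; where it lies on the way, in per cent of the stretch, is another measure.

B: How high is it?

A: One value is a barrier that comes to 43.5 kcal/mol above the minimum at the reactant end of the path, in electronic energy at ωB97M-V/def2-TZVP//B3LYP-D3(BJ)/def2-SVP in the gas phase. The path itself carries a barrier that comes to 39.8 kcal/mol above the minimum at the reactant end of the path, in electronic energy at B3LYP-D3(BJ)/def2-SVP in the gas phase. The blind forecast of 30.0 kcal/mol for the barrier in electronic energy above the minimum at the reactant end of the path at B3LYP-D3(BJ)/def2-SVP in the gas phase turned out 9.8 kcal/mol too low.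

B: Do the four bonds change together or one after the other?

A: The blind forecast that the path would run in two stages does not hold: along the path the bonds change in one stage. For N9-O5 against C6-N9, the forecast that N9-O5 would change before C6-N9 along the path holds: along the path N9-O5 changes before C6-N9. N9-O5 is half changed at 26% of the stretch of the path in which the bonds change, and C6-N9 is half changed at 56% of that stretch.

B: Now the far part of the stretch: what about C6-N9 and C6-C4 there?

A: 99% into the stretch of the path in which the bonds change, the electronic energy at B3LYP-D3(BJ)/def2-SVP in the gas phase stands at 14.3 kcal/mol below the minimum at the reactant end of the path; C6-N9 is 1.42 Å long (bond order 0.97), C6-C4 is 2.04 Å long (0.08), N9-O5 is 2.74 Å long (0.00), C8-O3 is 2.58 Å long (0.01). The path goes on beyond the point at 99% of that stretch: the energy there is still 29.7 kcal/mol above the minimum at the product end of the path. The step has a -44.0 kcal/mol reaction energy between the minima at the two ends of the path, in electronic energy at B3LYP-D3(BJ)/def2-SVP in the gas phase.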